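`CCC(=O)c1ccc([C:4]#[N+:1][S-:3])cc1.Cl[C:9]#[CH:7]`

Two bonds have to be made, C4-C7 and S3-C9, and no bond has to be broken outright, in the reaction before you: `CCC(=O)c1ccc([C:4]#[N+:1][S-:3])cc1.Cl[C:9]#[CH:7]>>CCC(=O)c1ccc(-[c:4]2[n:1][s:3][c:9](Cl)[cH:7]2)cc1`. The step drawn here, read from left to right, is a 1,3-dipolar cycloaddition of a nitrile sulfide to an alkyne.

What do you have on the left? The dipole is `CCC(=O)c1ccc([C:4]#[N+:1][S-:3])cc1`, and its reacting part is a chain of three atoms, C4, N1 and S3. C4 is joined to N1 by a triple bond, and N1 is joined to S3. The drawing puts a formal positive charge on N1 and a formal negative charge on S3.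

What does C4 carry beyond that chain? It bears a benzene ring, and at the para position of that ring stands a ketone group with an ethyl group on its carbonyl carbon. You will find that ketone drawn the same way on both sides of the arrow.

And the partner? It is `[CH:7]#[C:9]Cl`, chloroethyne, whose two carbons, C7 and C9, share a triple bond. C9 bears the chlorine and C7 bears the one hydrogen.

Which end goes where? Look at the labels: the hydrogen-bearing C7 meets C4, the carbon end of the chain, and the chlorine-bearing C9 meets S3, its sulfur end.

What is new in the product, `CCC(=O)c1ccc(-[c:4]2[cH:7][c:9](Cl)[s:3][n:1]2)cc1`? It has a five-membered isothiazole ring, closed by the new bonds C4-C7 and S3-C9. The formal charges are gone, and C4-N1 and C7-C9, both drawn as triple bonds on the left, are now ring bonds. C4 keeps its benzene ring, C7 its hydrogen and C9 its chlorine.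

Counted from the separated molecules: electronic energies, gas phase, geometries from B3LYP-D3(BJ)/def2-SVP throughout. The barrier of this step: 8.6 kcal/mol at B3LYP-D3(BJ)/def2-SVP; 10.5 kcal/mol at B3LYP-D3(BJ)/def2-TZVP; the move, +1.9 kcal/mol. Over 298 steps of the class, computed alike, that change has a median of +2.4 kcal/mol; its middle eight tenths run from +1.8 kcal/mol to +3.4 kcal/mol: this step lies inside that span. For a next step of this class computed alike: add the class's median to the barrier at B3LYP-D3(BJ)/def2-SVP and allow for 1.0 kcal/mol: so near the sum came to the barrier at B3LYP-D3(BJ)/def2-TZVP in eight of ten or more of these steps. This step's own sum, 11.0 kcal/mol, misses its barrier at B3LYP-D3(BJ)/def2-TZVP by 0.5 kcal/mol: within the allowance.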